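Start with what the drawings alone can tell. In `COC(=O)C[N+:8](=[CH2:4])[O-:2]` C4 is a bare methylene end double-bonded to N8, O2 sits on the same nitrogen, and N8 also carries the ester group through a methylene. In `FC(F)(F)C[C:3]#[CH:9]` the triple bond joins C3, which bears the trifluoroethyl group, to C9, which bears a hydrogen.

What has to be decided is the orientation. C4 and O2 each need a partner at one end of the triple bond, and there are two ways to pair them. The first, the substituted carbon at oxygen path, is `COC(=O)C[N+:8](=[CH2:4])[O-:2].FC(F)(F)C[C:3]#[CH:9]>>COC(=O)C[N:8]1[CH2:4][CH:9]=[C:3](CC(F)(F)F)[O:2]1`: two bonds form, C4-C9 and O2-C3. The second, the substituted carbon at carbon path, is `COC(=O)C[N+:8](=[CH2:4])[O-:2].FC(F)(F)C[C:3]#[CH:9]>>COC(=O)C[N:8]1[CH2:4][C:3](CC(F)(F)F)=[CH:9][O:2]1`: two bonds form, C4-C3 and O2-C9. In each, C4-N8 drops to a single bond and C3-C9 drops from a triple to a double bond. Both products hold a five-membered ring.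

Can the structures alone say which pairing has the lower barrier? The forecaster reasoned that C9 would keep the larger share of the occupied pi orbital. The forecaster thought that the carbon-carbon bond would be the demanding one to form. The forecaster argued that pairing C4 with C3 would burden that bond with the trifluoroethyl group right beside it. The small oxygen end should reach C3 at minor cost. The forecaster judged that the withdrawing pull of that group would lean toward the other orientation and that this should narrow the gap. The forecaster expected that the substituted carbon at oxygen path would have the lower barrier, and it guessed a size for the gap.

What follows is electronic energy at ωB97M-V/def2-TZVP on geometries from B3LYP-D3(BJ)/def2-SVP in the gas phase, with each barrier counted from the separated molecules, wherever nothing else is named. The blind forecast that the substituted carbon at oxygen path would have the lower barrier holds: the barrier in electronic energy above the separated molecules at ωB97M-V/def2-TZVP//B3LYP-D3(BJ)/def2-SVP in the gas phase on the substituted carbon at carbon path, 9.4 kcal/mol, is higher than that on the substituted carbon at oxygen path, 7.5 kcal/mol. On the size of the gap, the blind forecast of 2.0 kcal/mol for the gap by which the substituted carbon at oxygen path would lie below the other, both barriers taken in electronic energy above the separated molecules at ωB97M-V/def2-TZVP//B3LYP-D3(BJ)/def2-SVP in the gas phase, came out 0.1 kcal/mol too large, which counts as a hit.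

What do the saddle points themselves look like? At each transition state the reacting atoms form a ring of five atoms. How far have the new bonds come there? Bond orders are Wiberg bond orders in the IAO basis, at B3LYP-D3(BJ)/def2-SVP. The optimised structure of the first path has C4-C9 at 2.19 Å and O2-C3 at 2.17 Å at the transition state of the substituted carbon at oxygen path. Distances alone leave open how much bonding has developed. C4-C9 has covered 33% of the way to its product bond order, and O2-C3 has covered 26% of the way to its product bond order.

Turning to the second path, the saddle point shows C4-C3 at 2.23 Å and O2-C9 at 2.11 Å at the transition state of the substituted carbon at carbon path. The same question applies to these two bonds. C4-C3 has covered 32% of the way to its product bond order, and O2-C9 has covered 29% of the way to its product bond order. Is one of the pair out in front here? C4-C3 and O2-C9 are about equally far along at the transition state of the substituted carbon at carbon path. And where on the path do both structures stand? The transition state is early in both paths.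

With both saddle points described, what stands between the paths in energy? The substituted carbon at oxygen path is favoured over the substituted carbon at carbon path, of the paths computed. The gap itself is plain from the two barriers: the barrier in electronic energy above the separated molecules at ωB97M-V/def2-TZVP//B3LYP-D3(BJ)/def2-SVP in the gas phase of the substituted carbon at oxygen path lies 1.9 kcal/mol below that of the substituted carbon at carbon path.

How do the two products compare? The reaction energy in electronic energy between the separate, relaxed molecules of the two sides at ωB97M-V/def2-TZVP//B3LYP-D3(BJ)/def2-SVP in the gas phase on the substituted carbon at oxygen path, -56.2 kcal/mol, is lower than that on the substituted carbon at carbon path, -54.3 kcal/mol. One check remains, with the functional used for the geometries. The barrier in electronic energy above the separated molecules at B3LYP-D3(BJ)/def2-SVP in the gas phase on the substituted carbon at oxygen path, 1.4 kcal/mol, is lower than that on the substituted carbon at carbon path, 2.8 kcal/mol.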